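Note to self: start with what sits where in `CC[C@@:2]12O[C@@H:3]([CH:1]=[CH:4]1)[C:8](C(F)(F)F)=[C:6]2C(F)(F)F>>CC[c:2]1o[cH:3][cH:1][cH:4]1.FC(F)(F)[C:8]#[C:6]C(F)(F)F`. C2 carries the ethyl group and has no hydrogen: its four neighbours are the methylene carbon of the ethyl group, the ring oxygen, C4 and C6. C3, the other carbon on that oxygen, carries one hydrogen and is also joined to C1 and C8. C6 and C8 are the two ends of one double bond, and each of them carries a trifluoromethyl group. C1 and C4 are the ends of the other double bond, each with one hydrogen. So C6 and C8 carry the same group, while C2 and C3 differ, ethyl on the one and hydrogen on the other. On the right stand two molecules: a furan with the ethyl group on C2, a carbon next to the oxygen, and an alkyne with a trifluoromethyl group on each end of its triple bond.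

As drawn, from left to right, this step is a retro-Diels-Alder loss of an alkyne from a 7-oxanorbornadiene to a furan.

Now the account of the bonds. Two bonds break: C2-C6 and C3-C8. Each is a single bond from a carbon on the ring oxygen to a carbon of the double bond that bears the trifluoromethyl groups. No new bond forms between atoms that were apart, so on the furan side the change is a shift of double bonds. C2-C4 rises to a double bond, C1-C3 rises to a double bond, and C4-C1 drops to a single bond. C8-C6 goes from double as drawn to the triple bond of the alkyne. The ring oxygen keeps its bonds to C2 and C3 and becomes the furan oxygen. The ethyl group stays on C2, and the hydrogens stay on C1, C3 and C4. The trifluoromethyl groups stay on C6 and C8 and leave with them. Bookkeeping for the six bonds in play: C2-C6, C3-C8 and C4-C1 each go down by one in drawn order, and C2-C4, C1-C3 and C8-C6 each go up by one. At the saddle point, how far have C2-C6 and C3-C8 come?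

A bond's progress is the share made of its change in Wiberg bond order from end to end of the path; the energies, electronic, in the gas phase, at B3LYP-D3(BJ)/def2-SVP, count from the minimum at the reactant end of the path. This step's barrier is 32.0 kcal/mol and its reaction energy +17.5 kcal/mol. The saddle point in numbers: C2-C6 2.27 Å (bond order 0.31) and C3-C8 2.11 Å (bond order 0.39). 63%: so far, on the mean, the two breaking bonds have come at the saddle point; over 90 steps of the class, computed alike, the median is 60%, and the middle eight tenths run from 59% to 62%: this step lies at the upper edge of that span, within a point of its end. Halved at the median of their reaction energies, +11.2 kcal/mol, these steps show a median of 60% at the saddle points of the less uphill half and of 61% in the other half: within a point of each other: in this class the two halves do not part; this step is of the more uphill half. Three classes, computed alike and ordered by their median reaction energies, each with that median and, behind it, the median of how far the bonds have come at its saddle points: 258 steps of the kind a 1,3-dipolar cycloaddition of an azomethine ylide to an alkene: -43.0 kcal/mol, 27%; 37 steps of the kind a transfer of two hydrogens from formic acid to an imine, drawn as one step: -17.3 kcal/mol, 50%; this step's own class, 90 steps: +11.2 kcal/mol, 60%. Within 2 points of the median of this step's class: there lie eight of ten or more of its steps, and so much a next step of the class has to allow for.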